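The starting molecule `C[C:7]1=[C:2](c2ccccc2F)[CH2:1]S[CH2:5]1` is a five-membered ring that holds one sulfur atom. Sulfur is bonded to C1 and to C5, and each of these two carbons is a methylene carbon: H1 is one of the hydrogens on C1, H5 one of the hydrogens on C5. Next to C1 stands C2, which carries a phenyl ring with a fluorine atom beside the point of attachment. Next to C5 stands C7, which carries a methyl group. C2 and C7 are joined by the double bond of the ring.

What becomes of these atoms? The drawing gives the step: `C[C:7]1=[C:2](c2ccccc2F)[CH2:1]S[CH2:5]1>>C[c:7]1[c:2](-c2ccccc2F)[cH:1]s[cH:5]1.[H][H]`. The step drawn here, read from left to right, is a loss of dihydrogen from a five-membered ring (a 1,4-elimination across the ring).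

Which bonds have to change? The H1-C1 bond and the C5-H5 bond break, and the H1-H5 bond forms. Around the ring, C1-C2 rises to a double bond, C7-C5 rises to a double bond, and C2-C7 drops to a single bond. The methyl group and the fluorophenyl group keep their places on C7 and C2.

The two hydrogens start on carbons that have the sulfur as a shared neighbour, and they end as one molecule. How high is the saddle point on that way? The saddle point and the minima on both sides were optimised at B3LYP-D3(BJ)/def2-SVP, and every other level below is a single point on those geometries. Here the level is B3LYP-D3(BJ)/def2-SVP in the gas phase, energies are told in electronic energy and a barrier is measured from the reactant at its lowest located minimum, save where something else is named. The calculation gives a 59.9 kcal/mol barrier at B3LYP-D3(BJ)/def2-SVP in the gas phase, in electronic energy, above the reactant at its lowest located minimum. How do the two sides of the equation stand to each other? The step comes with a reaction energy of 16.0 kcal/mol at B3LYP-D3(BJ)/def2-SVP in the gas phase, in electronic energy, between the separate, relaxed molecules of the two sides.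

What happens to these numbers when the same geometries go to PBE0-D3(BJ)/def2-SVP? This single point yields a 59.9 kcal/mol barrier at PBE0-D3(BJ)/def2-SVP//B3LYP-D3(BJ)/def2-SVP in the gas phase, in electronic energy, above the reactant at its lowest located minimum. For the two sides it yields a reaction energy of 19.6 kcal/mol at PBE0-D3(BJ)/def2-SVP//B3LYP-D3(BJ)/def2-SVP in the gas phase, in electronic energy, between the separate, relaxed molecules of the two sides. From B3LYP-D3(BJ)/def2-SVP to PBE0-D3(BJ)/def2-SVP//B3LYP-D3(BJ)/def2-SVP the barrier, counted from the reactant at its lowest located minimum, moves by 0.0 kcal/mol: the two values count as about the same; both barriers are in electronic energy in the gas phase.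

What does M06-2X/def2-TZVP give on these geometries? Here the saddle point stands at a 64.3 kcal/mol barrier at M06-2X/def2-TZVP//B3LYP-D3(BJ)/def2-SVP in the gas phase, in electronic energy, above the reactant at its lowest located minimum. The two sides are separated by a reaction energy of 15.1 kcal/mol at M06-2X/def2-TZVP//B3LYP-D3(BJ)/def2-SVP in the gas phase, in electronic energy, between the separate, relaxed molecules of the two sides. From B3LYP-D3(BJ)/def2-SVP to M06-2X/def2-TZVP//B3LYP-D3(BJ)/def2-SVP the barrier, counted from the reactant at its lowest located minimum, rises by 4.4 kcal/mol; both barriers are in electronic energy in the gas phase.

One level remains, M06-2X/6-311+G(d,p), with the same functional and another basis set. What are its numbers for this saddle point? A single point on the saddle geometry and on the minima returns a 65.8 kcal/mol barrier at M06-2X/6-311+G(d,p)//B3LYP-D3(BJ)/def2-SVP in the gas phase, in electronic energy, above the reactant at its lowest located minimum. For the two sides there is a reaction energy of 18.0 kcal/mol at M06-2X/6-311+G(d,p)//B3LYP-D3(BJ)/def2-SVP in the gas phase, in electronic energy, between the separate, relaxed molecules of the two sides. From B3LYP-D3(BJ)/def2-SVP to M06-2X/6-311+G(d,p)//B3LYP-D3(BJ)/def2-SVP the barrier, counted from the reactant at its lowest located minimum, rises by 5.9 kcal/mol; both barriers are in electronic energy in the gas phase.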